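The bonds to be made and broken all sit on the labelled atoms of `C[C:3]1=[C:8](c2cccc([N+](=O)[O-])c2)[CH2:2][O:6][S@:5](=O)[CH2:1]1>>C[C:3]([C:8](c1cccc([N+](=O)[O-])c1)=[CH2:2])=[CH2:1].O=[S:5]=[O:6]`. Two bonds break, C1-S5 and C2-O6. No pair of atoms that starts apart ends up joined by a new bond, so everything else in the step is a change of bond type along connections that are already there. On the left stands the sultine `CC1=C(c2cccc([N+](=O)[O-])c2)CO[S@](=O)C1`, and on the right stand the diene `C=C(C)C(=C)c1cccc([N+](=O)[O-])c1` and sulfur dioxide `O=S=O`. As drawn, from left to right, this step is a retro-hetero-Diels-Alder loss of sulfur dioxide from a sultine to a diene.

Walk round the starting ring as drawn, the way you check a substrate before you plan with it. It is a six-membered ring made of C1, C3, C8, C2, O6 and S5. C3-C8 is the one double bond in that ring. C2 is a methylene carbon joined to C8 and to O6, and C1 is a methylene carbon joined to C3 and to S5. S5 carries a second oxygen outside the ring, double-bonded to it, and S5 is drawn with a defined configuration. C3 bears a methyl group. C8 bears a phenyl ring with a nitro group in the meta position. So both substituents stand on the two inner carbons of the chain, and the two methylene carbons carry hydrogens and nothing else outside the ring.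

Now the bookkeeping for the step. With C1-S5 and C2-O6 broken, the starting ring is gone and the sultine has split into two molecules, with no atom added or removed. C1-C3 rises to a double bond. C8-C2 rises to a double bond. C3-C8 drops to a single bond. O6-S5 rises to a double bond, and S5 leaves with its two oxygens as sulfur dioxide. The chain C1, C3, C8, C2 remains as the four-carbon backbone of the diene, with C1 and C2 as its methylene ends. The methyl group stays on C3 and the nitro-bearing phenyl ring stays on C8.

Counted from the minimum at the reactant end of the path, the energies are electronic, at B3LYP-D3(BJ)/def2-SVP in the gas phase; how far a bond has come is measured by the share made of its change in Wiberg bond order from end to end of the path. The barrier comes to 15.5 kcal/mol, the reaction energy to +5.4 kcal/mol. The saddle point in numbers: C1-S5 2.22 Å (bond order 0.45) and C2-O6 2.00 Å (bond order 0.38). The 276 steps of its class, computed alike, have a median of 55% for how far the two breaking bonds have come at the saddle point, and eight of ten lie between 53% and 57%; here it is 53% on the mean: this step lies at the lower edge of that span, within a point of its end. Halved at the median of their reaction energies, +7.3 kcal/mol, these steps show a median of 54% at the saddle points of the less uphill half and of 56% in the other half: in this class the bonds have come less far at the saddle points of the less uphill steps; this step is of the less uphill half. Its class beside two others computed alike, in the order of their median reaction energies; each gives that median and the median of how far the bonds have come at the saddle points: 66 steps of the kind a 1,3-dipolar cycloaddition of a nitrile imine to a carbonyl group: -43.4 kcal/mol, 26%; 66 steps of the kind a 1,3-dipolar cycloaddition of a nitrile sulfide to a carbonyl group: -23.5 kcal/mol, 32%; this step's own class, 276 steps: +7.3 kcal/mol, 55%. Eight of ten or more of the steps of this step's class keep within 2 points of its median; allow for as much on a next step of the class; less far the less uphill that next step is. At the more reliable ωB97M-V/def2-TZVP the median reaction energy for the 1,3-dipolar cycloaddition of a nitrile sulfide to a carbonyl group would be about -36 kcal/mol in place of -23.5 kcal/mol.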